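What is the barrier of the step `Cl/[CH:4]=[CH:2]\[CH:8]=[CH2:3].N#C[C:6]#[C:9]C#N>>N#C[C:6]1=[C:9](C#N)[C@@H:4](Cl)[CH:2]=[CH:8][CH2:3]1` in two kinds of calculation, where does this step stand in its class, and what is to be allowed for on a next step of that class?

The chlorine atom sits on C4, one end of the four-carbon chain of `[CH2:3]=[CH:8]/[CH:2]=[CH:4]\Cl`, and C4 also bears one hydrogen; the other end, C3, bears two hydrogens and no substituent. The inner atoms C2 and C8 bear one hydrogen each. In `N#C[C:6]#[C:9]C#N` the alkyne carbons C6 and C9 bear one cyano group each and no hydrogen, and the molecule is symmetric as drawn. As drawn, from left to right, this step is a Diels-Alder reaction with an alkyne as the dienophile.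

The diene is drawn with the double bonds C2-C4 and C3-C8 joined through the single bond C2-C8, and the chlorine atom and C8 stand cis across C2-C4. Two bonds form between the two molecules: C3-C6 joins the methylene end of the diene to one alkyne carbon, and C4-C9 joins the chlorine-bearing end to the other. Within the diene, C2-C4 drops to a single bond, C3-C8 drops to a single bond, and C2-C8 rises to a double bond. Within the alkyne, the triple bond C6-C9 becomes a double bond. The chlorine atom stays on C4, and each cyano group stays on its carbon. The product carries a new six-membered carbon ring holding two double bonds: C3 is now a methylene group in that ring, and C4 now bears chlorine, hydrogen, C2 and C9 and is drawn as a stereocentre of one configuration.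

Both barriers are electronic energies in the gas phase, counted from the separated molecules, on geometries from B3LYP-D3(BJ)/def2-SVP. -9.8 kcal/mol: by so much this step's barrier moves from B3LYP/def2-SVP, 27.0 kcal/mol, to B3LYP-D3(BJ)/def2-SVP, 17.2 kcal/mol. In its class, 78 steps computed alike, the same change comes to -8.5 kcal/mol in the median and to between -9.8 kcal/mol and -7.3 kcal/mol in eight of ten: this step lies at the lower edge of that span. Add the class's median to a barrier at B3LYP/def2-SVP: in eight of ten or more of these steps the sum lay within 1.3 kcal/mol of the barrier at B3LYP-D3(BJ)/def2-SVP; on a next step of the class allow for as much. This step's own sum, 18.5 kcal/mol, misses its barrier at B3LYP-D3(BJ)/def2-SVP by 1.3 kcal/mol: within the allowance; without the median added the miss is 9.8 kcal/mol; this step is itself among the 78 steps counted.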